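`C[C:5](=[CH:2][CH-:9][N+:6](c1ccc([N+](=O)[O-])cc1)=[CH2:8])[CH3:3]>>C[C:5](/[CH:2]=[CH:9]\[N:6](c1ccc([N+](=O)[O-])cc1)[CH3:8])=[CH2:3]`

`C[C:5](=[CH:2][CH-:9][N+:6](C1CC1)=[CH2:8])[CH3:3]>>C[C:5](/[CH:2]=[CH:9]\[N:6](C1CC1)[CH3:8])=[CH2:3]`

One class holds both reactions shown: taken from left to right as drawn, either one is a [1,6] shift of hydrogen from a methyl group, cis to the dipole on the far carbon of the vinyl group, to the methylene end of a vinyl azomethine ylide, giving an N-methyl-1-aminodiene.

Single change between the two structures: the group on N6, a 4-nitrophenyl group in the 4-nitrophenyl member and a cyclopropyl group in the cyclopropyl member. The rest of the drawing reads the same for both members, so one account covers the two. Left-hand side: the ylide. N6 carries the positive charge and has a double bond to the methylene carbon C8. C9, bonded to N6, carries the negative charge. C9 is bonded to C2, and C2 has a double bond to C5, which bears two methyl groups. One of these is C3, and H3 is one of its hydrogens. Right-hand side: the aminodiene, with no formal charge on N6 or C9. C8 is a methyl carbon on N6, and C3 is a terminal methylene carbon on C5. The H3-C8 bond forms and the H3-C3 bond breaks. C3-C5 rises to a double bond, and C2-C9 rises to a double bond. C5-C2 drops to a single bond, and N6-C8 drops to a single bond. The changed group sits directly on N6 on both sides, so it stands on an atom whose bond changes, next to C8. The 4-nitrophenyl group is attached through one ring carbon. Its nitro group stands further off, on the ring carbon opposite that one. The cyclopropyl group is a three-membered carbon ring attached through one of its carbons.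

Lower means further towards the negative; at 1.0 kcal/mol or less apart, two reaction energies are too close to call; right-hand side less left-hand side, taken between the reactant and the product, each at its lowest located minimum: that is either member's reaction energy; the level B3LYP-D3(BJ)/def2-SVP and electronic energy are common to the four reaction energies; structures are not part of the comparison: reactants and products are the gas-phase ones in both media.

In the gas phase the reaction energy of the 4-nitrophenyl member is -28.4 kcal/mol and that of the cyclopropyl member -21.8 kcal/mol; the two differ by 6.6 kcal/mol, with the 4-nitrophenyl member the lower.

In a conductor-like polarizable continuum model of toluene the 4-nitrophenyl member shows a reaction energy of -29.0 kcal/mol, the cyclopropyl member one of -21.3 kcal/mol: the 4-nitrophenyl member is lower in reaction energy by 7.7 kcal/mol.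

Subtracting the 4-nitrophenyl member's reaction energy from the cyclopropyl member's gives the energy of a formal exchange: the cyclopropyl member's reaction forwards, the 4-nitrophenyl member's backwards.

Between the gas phase and the conductor-like model of toluene the shifts in reaction energy are -0.6 kcal/mol for the 4-nitrophenyl member, +0.5 kcal/mol for the cyclopropyl member; the difference was +6.6 kcal/mol and becomes +7.7 kcal/mol: a change of 1.1 kcal/mol.

For 58 counted pairs from 63 reactions of the class, the median shift of a reaction energy is 0.4 kcal/mol in size, the median change of a difference 0.7 kcal/mol; eight in ten differences change by 1.0 kcal/mol or less; a lower member is named in the gas phase in 51 pairs; in the conductor-like model of toluene that member stays lower in 51, gives way in none, and the call is too close in none; the pairs counted for the class include this pair.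

On a further pair from this class, estimate the difference in the conductor-like model of toluene by the one in the gas phase; eight times out of ten the two lie within 1.0 kcal/mol; the ranking is kept in 51 of 51 ranked pairs; single reaction energies are shifted no more than differences in this class: 0.4 kcal/mol against 0.7 kcal/mol in the median; agreement between the two settings is counted; the accuracy of the continuum model is a separate matter.

This pair: a change of 1.1 kcal/mol in the difference, outside the 1.0 kcal/mol that covers eight pairs in ten; the ranking is the same both times: the 4-nitrophenyl member lies lower in the gas phase and in the conductor-like model of toluene.

How often such an estimate holds was counted on some computed cases of the class; for further cases it may hold less often.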